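Bonds to make and break, read straight off the labels: `CC[C:5](C)=[C:8]=O.CC[C:6](C)=[C:1]=O>>CC[C@@:5]1(C)[C:8](=O)[C@:6](C)(CC)[C:1]1=O`. As drawn, from left to right, this step is a [2+2] cycloaddition of two ketenes to a cyclobutane-1,3-dione.

The two bonds that form are C5-C1 and C8-C6. C5-C8 drops to a single bond, and C6-C1 drops to a single bond. No bond breaks outright as drawn, and each oxygen stays double-bonded to its carbon, C8 or C1.

Both reactants are the same molecule drawn twice; the labels are all that tell the two copies apart. Each copy is a ketene, a chain of three atoms joined by two consecutive double bonds. In one copy the chain runs from C5 through C8 to oxygen, and in the other from C6 through C1 to oxygen. C5 and C6 each carry a methyl group and an ethyl group. C8 and C1 carry no substituent beyond the oxygen. None of the four labelled carbons bears a hydrogen, and the methyl and ethyl groups have no bond among those that change.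

Note the pairing, since it is easy to misread. C5, an alkyl-bearing carbon of one copy, bonds to C1, the oxygen-bearing carbon of the other copy. C8, the oxygen-bearing carbon of the first copy, bonds to C6, the alkyl-bearing carbon of the second. So neither new bond joins two alkyl-bearing carbons or two oxygen-bearing carbons.

New in the product is a four-membered ring of carbon atoms, in the sequence C5, C8, C6, C1. C5 and C6 now each bear two ring bonds plus their methyl and ethyl groups, and both are drawn as defined stereocentres. C8 and C1 are now ring ketone carbons.

In this class two molecules meet at the saddle point; level, geometries and harmonic frequencies: B3LYP-D3(BJ)/def2-SVP; ideal gases, 298.15 K, 1 atm each; barriers count from the separated molecules. From electronic to Gibbs free energy a barrier adds three changes: zero-point energy, thermal enthalpy, and entropy times minus the temperature. The barrier goes from 14.3 kcal/mol in electronic energy to 29.8 kcal/mol in free energy: by +15.5 kcal/mol. The entropy term alone comes to +15.1 kcal/mol: at the saddle point two molecules move as one unit, and free motion has turned into vibration. 99 reactions of the class are counted: their median correction is +13.8 kcal/mol, and four of five run from +12.9 kcal/mol to +14.7 kcal/mol; here it lies over that range. What to try on a further reaction of the class: add 13.8 kcal/mol, allow a margin of 0.9 kcal/mol; at least four cases in five stayed inside that. For this reaction the sum is 28.1 kcal/mol, the computed barrier 29.8 kcal/mol: a gap of 1.7 kcal/mol, outside the margin.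

How often such an estimate holds was counted on some computed cases of the class; for further cases it may hold less often.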